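Start with what sits where in `COC[C:7](=[O:1])[CH:9]=[C:2]=[O:3].C[C:4]#[CH:6]>>COC[c:7]1[o:1][cH:6][c:4](C)[c:2](=[O:3])[cH:9]1`. In the alpha-oxoketene, C7 carries the carbonyl oxygen O1 and a methoxymethyl group, C9 carries one hydrogen, and C2 is the central ketene carbon with O3 on it. C9 stands between C7 and C2, so the chain O1, C7, C9, C2 is what meets the alkyne. In the alkyne, C4 carries the methyl group and C6 carries a hydrogen. As drawn, from left to right, this step is a [4+2] cycloaddition of an alpha-oxoketene with an alkyne to a 4H-pyran-4-one. Two bonds form: O1-C6 and C2-C4. The product `COC[c:7]1[cH:9][c:2](=[O:3])[c:4](C)[cH:6][o:1]1` has a six-membered ring. In it, O3 stays on C2 as a ring carbonyl, the methoxymethyl group stays on C7 and the methyl group stays on C4.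

From these structures the forecaster reasoned that C2 would be the most electrophilic site and that O1 would be a weak nucleophilic end. It thought the methyl group would enrich C4 in electrons and let it approach C2 first, but was probably mistaken about the polarity: a methyl group on an alkyne normally enriches the far carbon, here C6. The forecaster expected C2-C4 to be clearly ahead of O1-C6 at the transition state. It reasoned that the path would run in two stages through one transition state, with carbon-carbon bond making and then closure of O1 onto C6. The forecaster concluded that the transition state would be central, since the carbon-carbon bond would be only partly made there. The forecaster argued that an unactivated alkyne against that ketene carbon should set the height of the barrier.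

Now for the path itself. For the energies, barriers are counted from the complex of the two partners; unless something else is named they are given in electronic energy, in the gas phase, at B3LYP-D3(BJ)/def2-SVP. Bond orders are Wiberg bond orders in the IAO basis. Take the two new bonds, O1-C6 and C2-C4: at 4% of the stretch of the path in which the bonds change the electronic energy at B3LYP-D3(BJ)/def2-SVP in the gas phase is 15.5 kcal/mol above the complex of the two partners, with O1-C6 at 2.38 Å (bond order 0.06), C2-C4 at 2.53 Å (0.08).

Where on this stretch does the transition state lie? The transition state comes at 32% of the stretch of the path in which the bonds change. The blind forecast that the transition state would be central does not hold: judged by how far the bond changes have come at the transition state, 23% on average (under 40% early, over 60% late), the transition state is early; the per cent of the stretch says where it lies on the way, which is another measure.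

How high is this saddle point? The calculation gives a 28.4 kcal/mol barrier in electronic energy above the complex of the two partners at ωB97M-V/def2-TZVP//B3LYP-D3(BJ)/def2-SVP in the gas phase. For the path's own geometries it has a 21.8 kcal/mol barrier in electronic energy above the complex of the two partners at B3LYP-D3(BJ)/def2-SVP in the gas phase. The blind forecast of 27.0 kcal/mol for the barrier in electronic energy above the complex of the two partners at B3LYP-D3(BJ)/def2-SVP in the gas phase came out 5.2 kcal/mol too high.

Do the two new bonds change together or one after the other? C2-C4 reaches half of its change at 47% of the stretch of the path in which the bonds change, and O1-C6 reaches half of its change at 57% of that stretch. The blind forecast that C2-C4 would change before O1-C6 along the path has the numbers leaning its way: they put C2-C4 ahead, though not by enough on every measure for a firm call. As for the shape of the path, the forecast that the path would run in two stages does not hold: along the path the bonds change in one stage.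

Now look again at O1-C6 and C2-C4: at 75% of the stretch of the path in which the bonds change the electronic energy at B3LYP-D3(BJ)/def2-SVP in the gas phase is 10.7 kcal/mol below the complex of the two partners, with O1-C6 at 1.78 Å (bond order 0.77), C2-C4 at 1.65 Å (0.88). At 75% of that stretch the path is not yet at its end: the energy there lies 45.0 kcal/mol above the minimum at the product end of the path. The step has a -55.7 kcal/mol reaction energy in electronic energy between the minima at the two ends of the path at B3LYP-D3(BJ)/def2-SVP in the gas phase.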